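`c1cc([C:9]2=[CH:3][C:2](=[O:8])[C:10](=[O:6])[O:1]2)ccn1>>c1cc([C:9]([CH:3]=[C:2]=[O:8])=[O:1])ccn1.[C-:10]#[O+:6]`

`FC(F)[C:9]1=[CH:3][C:2](=[O:8])[C:10](=[O:6])[O:1]1>>FC(F)[C:9]([CH:3]=[C:2]=[O:8])=[O:1].[C-:10]#[O+:6]`

Taken from left to right as drawn, each of the two reactions is a loss of carbon monoxide from a furan-2,3-dione to an alpha-oxoketene.

One thing separates the two drawings: the group on C9, a 4-pyridyl ring in the 4-pyridyl member and a difluoromethyl group in the difluoromethyl member. On the left-hand side of each reaction stands one molecule, a five-membered ring of O1, C9, C3, C2 and C10, with carbonyl oxygens O8 on C2 and O6 on C10. On the right-hand side stand two molecules: an open chain in which C9 carries O1 as a ketone and C3 links it to the ketene carbon C2, and carbon monoxide, made up of C10 and O6. The change of bonds is the same in both members. Two bonds break, O1-C10 and C10-C2, and the five-membered ring opens. No new bond joins two atoms that were apart on the left-hand side. O1-C9 rises to a double bond, C2-C3 rises to a double bond, C3-C9 drops to a single bond, and C10-O6 rises to a triple bond. The changed group sits directly on C9 on both sides. C9 is an atom whose bonds change, and it is joined to O1, one end of a broken bond.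

Two reaction energies within 1.0 kcal/mol of each other are too close to call; otherwise the more negative one is named as the lower; the four reaction energies are electronic energies, computed at B3LYP-D3(BJ)/def2-SVP; in the solvent model no structure is relaxed again: reactants and products stand as optimised in the gas phase; both reaction energies are defined alike: the difference between the separate, relaxed molecules of the two sides, with the left-hand side subtracted.

The reaction energies in the gas phase are 21.4 kcal/mol (the 4-pyridyl member) and 16.5 kcal/mol (the difluoromethyl member): the difluoromethyl member is lower in reaction energy by 4.9 kcal/mol.

In a conductor-like polarizable continuum model of acetonitrile the reaction energy of the 4-pyridyl member is 22.7 kcal/mol and that of the difluoromethyl member 18.0 kcal/mol: a difference of 4.7 kcal/mol, and the difluoromethyl member lies lower.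

The difference, the difluoromethyl member's reaction energy less the 4-pyridyl member's, is what a formal exchange would cost or give: the difluoromethyl member's reaction forwards together with the 4-pyridyl member's backwards.

As the medium changes, the 4-pyridyl member's reaction energy shifts by +1.3 kcal/mol, the difluoromethyl member's by +1.5 kcal/mol; with its sign, the difference is -4.9 kcal/mol before and -4.7 kcal/mol after the change, 0.2 kcal/mol apart.

From 281 reactions of this class 387 pairs were formed and counted: a pair's difference changes by a median of 0.4 kcal/mol, against 1.8 kcal/mol for a reaction energy alone, both as sizes; in eight pairs out of ten the change is 1.0 kcal/mol or less; 227 pairs can be ranked in the gas phase, and in the conductor-like model of acetonitrile the ranking is unchanged in 215, reversed in 1 and lost, as too close, in 11; the pairs counted for the class include this pair.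

Given a further pair from this class, no correction is applied: the difference in the gas phase is taken over in the conductor-like model of acetonitrile, and eight times out of ten that misses by 1.0 kcal/mol or less; of the 227 ranked pairs the ranking survives in 215; a difference changes by 0.4 kcal/mol in the median, a reaction energy on its own shifts by 1.8 kcal/mol: at least twice as much; the 1.0 kcal/mol reflects how the differences scatter, not how accurate the continuum model is.

Carried over unchanged, this pair's difference would be off by 0.2 kcal/mol, within the 1.0 kcal/mol allowed; in the gas phase as in the conductor-like model of acetonitrile, the lower reaction energy belongs to the difluoromethyl member.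

How often such an estimate holds was counted on some computed cases of the class; for further cases it may hold less often.

The gas-phase reaction energies are better taken from ωB97M-V/def2-TZVP, which on the same geometries gives +13.4 kcal/mol for the 4-pyridyl member and +9.9 kcal/mol for the difluoromethyl member.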